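`CC(=O)N(C)[C@@H:5](C)[C:8](=O)[CH:4]=[N+:2]=[N-:7]`

An amide nitrogen, a methyl group and one hydrogen sit on C5 of `CC(=O)N(C)[C@@H:5](C)[C:8](=O)[CH:4]=[N+:2]=[N-:7]`, and that nitrogen carries a methyl group and an acetyl group of its own. C5 is a stereocentre as drawn. It is bonded to C8, a ketone carbon with its oxygen, and C8 is bonded to C4, which bears one hydrogen and the diazo group. In that group C4 is double-bonded to N2, N2 carries the formal positive charge, and the terminal N7 carries the formal negative charge. The reaction as drawn is `CC(=O)N(C)[C@@H:5](C)[C:8](=O)[CH:4]=[N+:2]=[N-:7]>>CC(=O)N(C)[C@@H:5](C)[CH:4]=[C:8]=O.[N:2]#[N:7]`. As drawn, from left to right, this step is a Wolff rearrangement.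

Five bonds change in this step. Two of them break: C5-C8, which ties the stereocentre to the ketone carbon, and C4-N2, which ties the diazo carbon to its nitrogen pair. One forms: C5-C4, a new carbon-carbon bond between the stereocentre and the diazo carbon. The remaining two are changes of order: C8-C4, drawn single in the reactant, rises to a double bond, and N2-N7, drawn double, rises to a triple bond. The substituents on C5 and the oxygen on C8 stay in place. The organic product `CC(=O)N(C)[C@@H:5](C)[CH:4]=[C:8]=O` is a ketene: C4 now bears C5, one hydrogen and a double bond to C8, and C8 bears two double bonds, one to C4 and one to oxygen. The second product, `[N:2]#[N:7]`, is dinitrogen, made up of N2 and N7. Both products are neutral as drawn, with formal charges on neither.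

Geometries from B3LYP-D3(BJ)/def2-SVP; on them electronic energies in the gas phase, barriers from the reactant at its lowest located minimum. At B3LYP-D3(BJ)/def2-SVP this step's barrier is 44.3 kcal/mol, at B3LYP-D3(BJ)/def2-TZVP 39.4 kcal/mol: a move by -4.9 kcal/mol. Among the 103 steps of its class computed alike the median move is -5.7 kcal/mol; between -6.2 kcal/mol and -4.9 kcal/mol lie eight of ten: this step lies at the upper edge of that span. What to allow for on a next step of this class computed alike: 0.8 kcal/mol around the barrier at B3LYP-D3(BJ)/def2-SVP with the class's median added, as in eight of ten or more of these steps. This step's own sum, 38.6 kcal/mol, misses its barrier at B3LYP-D3(BJ)/def2-TZVP by 0.8 kcal/mol: within the allowance; without the median added the miss is 4.9 kcal/mol; this step is itself among the 103 steps counted.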